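Start with the groups around the reacting atoms in `CC/[CH:9]=[CH:1]\[CH2:2][B:4](C)C>>CC[C@@H:9]([CH:1]=[CH2:2])[B:4](C)C`: B4 carries two methyl groups and is bonded to the methylene carbon C2, C1 carries one hydrogen, and C9 carries one hydrogen and an ethyl group. As drawn, from left to right, this step is a 1,3-borotropic shift of an allylboron compound. What is the reactant, then? It is one open chain, with no ring anywhere. Boron has three carbon neighbours: the two methyl carbons and C2. C2 links boron to C1, and C1 is joined to C9 by the double bond. Across that double bond, the ethyl group on C9 and the methylene carbon C2 on C1 are drawn on the same side.

Which bonds change? B4-C9 forms and B4-C2 breaks. Boron, with its two methyl groups, leaves one end of the three-carbon unit C2, C1, C9 and is attached to the other end. In the same step, C2-C1 rises to a double bond and C1-C9 drops to a single bond. What stays untouched? The two methyl groups stay on boron, the ethyl group stays on C9, and each hydrogen stays on its carbon. One molecule stands on each side of the arrow, with the same atoms.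

And what is new in the product? C9 now bears boron, a vinyl group, the ethyl group and one hydrogen. Those are four different groups, so C9 is a stereocentre, drawn as one configuration. C2 is now the methylene end of the vinyl group.

Gas phase, electronic energies, barriers from the reactant at its lowest located minimum; the geometries come from B3LYP-D3(BJ)/def2-SVP. 16.9 kcal/mol at B3LYP-D3(BJ)/def2-SVP, 18.9 kcal/mol at B3LYP-D3(BJ)/def2-TZVP: this step's barrier moves by +2.0 kcal/mol between the two. In its class, 131 steps computed alike, the same change comes to +2.1 kcal/mol in the median and to between +1.6 kcal/mol and +3.0 kcal/mol in eight of ten: this step lies inside that span. For a next step of this class computed alike: add the class's median to the barrier at B3LYP-D3(BJ)/def2-SVP and allow for 0.9 kcal/mol: in eight of ten or more of these steps the sum lay that near the barrier at B3LYP-D3(BJ)/def2-TZVP. For this step too the sum came within the allowance: 19.0 kcal/mol, 0.1 kcal/mol from its barrier at B3LYP-D3(BJ)/def2-TZVP; with nothing added the two barriers lie 2.0 kcal/mol apart; this step is one of the 131 steps counted.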